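`CC(C)/[CH:6]=[S+:5]/[O-:1].c1csc([C:2]#[CH:4])c1>>CC(C)[C@@H:6]1[S:5][O:1][CH:4]=[C:2]1c1cccs1`

`CC(C)/[CH:6]=[S+:5]/[O-:1].C[C:2]#[CH:4]>>CC(C)[C@@H:6]1[S:5][O:1][CH:4]=[C:2]1C`

Read from left to right, both reactions drawn here are of one class: each is a 1,3-dipolar cycloaddition of a sulfine (a thiocarbonyl oxide) to an alkyne.

Both reactions start from the same sulfine, whose carbon C6 carries one hydrogen and an isopropyl group and is double-bonded to S5; S5 bears a formal positive charge and its oxygen O1 a formal negative charge. Both partners of this sulfine are terminal alkynes, with the hydrogen on C4 and the triple bond C2-C4 running to the substituted carbon C2. Two bonds form: C6-C2 and O1-C4. C6-S5 drops to a single bond, and C2-C4 becomes a double bond. The formal charges on S5 and O1 are gone in the drawn products, and S5 stays joined to O1. The one group that is changed sits directly on C2, an atom that gains a bond: the 2-thienyl member carries there a thiophene ring, attached through the ring carbon next to its sulfur, and the methyl member carries a methyl group. Each product is a neutral ring of five atoms, running C6, S5, O1, C4, C2, with the double bond C2-C4 in the ring, hydrogen on C4, and the isopropyl group on the stereocentre C6.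

Gaps of 1.0 kcal/mol or less are left uncalled; a barrier means, for both members, the height above the separated molecules; the numbers compared are barriers at B3LYP-D3(BJ)/def2-SVP in the gas phase; the geometries come from B3LYP-D3(BJ)/def2-SVP for both kinds of energy, the harmonic frequencies from the same level; a free energy here means 298.15 K and an ideal gas at 1 atm for every molecule; at the saddle point the two molecules move as one: of two molecules' translation and rotation only one molecule's is left, and the free energy counts that loss where the electronic energy does not. In electronic energy the barrier is 9.8 kcal/mol for the 2-thienyl member and 13.8 kcal/mol for the methyl member; the 2-thienyl member's is the lower by 4.0 kcal/mol. The barriers in free energy are 22.8 kcal/mol for the 2-thienyl member and 26.9 kcal/mol for the methyl member: the two lie 4.1 kcal/mol apart, and the 2-thienyl member has the lower barrier. The 2-thienyl member's barrier moves by +13.0 kcal/mol from electronic energy to free energy, the methyl member's by +13.1 kcal/mol; with its sign, as the methyl member's barrier less the 2-thienyl member's, the gap reads +4.0 kcal/mol and then +4.1 kcal/mol: a move of 0.1 kcal/mol. Taking the counted pairs of the class together, 562 pairs of 457 reactions, barriers move by 13.5 kcal/mol in the median, gaps by 0.4 kcal/mol, each taken without its sign; in eight of ten pairs the gap moves by 0.7 kcal/mol at most; where the gap is called in electronic energy, in 276 pairs, the order holds in free energy in 221, turns in none and is too close to call in 55; the count holds this pair too. When a further pair of the class is taken up, take the gap in electronic energy as the estimate of the gap in free energy, usually to within 0.7 kcal/mol; the barriers themselves move at least twice as far: 13.5 kcal/mol in the median against 0.4 kcal/mol; what is counted is how the change of the kind of energy carries through a pair, not the error of the harmonic treatment. Worked on this pair: a move of 0.1 kcal/mol, within the 0.7 kcal/mol that eight of ten keep; the pair's order holds: the 2-thienyl member has the lower barrier in electronic energy and in free energy.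

How often such an estimate holds was counted on some computed cases of the class; for further cases it may hold less often.

A basis as small as def2-SVP describes oxidised sulfur poorly. On the same geometries the more reliable ωB97M-V/def2-TZVP gives electronic barriers of 21.9 kcal/mol for the 2-thienyl member and 24.5 kcal/mol for the methyl member.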